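The forecaster thought first of a cyclic fragmentation in which a hydroxyl hydrogen would be handed round a ring of six atoms. What can anyone read from the drawing? The reactant is `C=[C:4](N)[CH2:1][CH:2](N)[CH:9](C)[OH:6]`. Its hydroxyl group sits on C9, C9 is bonded to C2, C2 to C1, and C1 to C4. Three products are drawn: `C[CH:9]=[O:6]`, `N[CH:2]=[CH2:1]` and `C=[CH:4]N`. Between the two drawings C4-H6 forms, O6-H6 breaks, C9-C2 breaks and C1-C4 breaks. The reacting atoms H6, O6, C9, C2, C1 and C4 make up the ring of six.

What did the forecaster build on that? The forecaster reasoned that the two amino groups would help the step. It thought that three sigma bonds would nonetheless have to be substantially broken at once. The forecaster judged that one molecule becoming three would cost energy, and it inferred that the transition state should therefore be late. It expected a stretched C9-C2 contact and a C4-H6 contact somewhat beyond a normal bond to hydrogen. From the balance of help and cost the forecaster guessed its barrier.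

What has to be known before any of this can be weighed? The geometry of the saddle point comes to mind at once. The calculation gives C4-H6 at 1.19 Å and O6-H6 at 1.44 Å and C9-C2 at 1.83 Å and C1-C4 at 2.23 Å at the transition state. Which of the two carbon-carbon contacts is the more stretched? On these two: C9-C2 at the transition state, 1.83 Å, is shorter than C1-C4, 2.23 Å.

A length alone does not say what share of its change a bond has made, and that needs a definition: the charges are IAO charges and the bond orders are of Wiberg's kind, in the IAO basis, at B3LYP-D3(BJ)/def2-SVP on the data set's geometries. On the hydrogen transfer: C4-H6 has made 68% of its change in bond order at the transition state, and O6-H6 has made 71% of its change in bond order. On the two carbon-carbon bonds: C1-C4 has made 67% of its change in bond order, and C9-C2 has made 36% of its change in bond order. How do the two compare? At the transition state, C9-C2 is less advanced than C1-C4. For the ring as a whole, the four forming and breaking bonds have made 60% of their change in bond order on average at the transition state, and the calculation gives a synchronicity of 0.86 at the transition state.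

How high is the saddle point, and by what convention? For what comes next, the level is B3LYP-D3/TZVP in the gas phase and the energies are given in electronic energy, unless something else is named; a barrier is counted from the reactant as the data set optimised it on its own. Bond orders and charges are ours, at B3LYP-D3(BJ)/def2-SVP on the geometries of the RGD1 data set; the energies are that set's own, at B3LYP-D3/TZVP; the set assigned the saddle point to this reaction with a trained classifier, and it reports no path followed from it at a DFT level. The calculation gives an 86.1 kcal/mol barrier in electronic energy at B3LYP-D3/TZVP in the gas phase (above the reactant as the data set optimised it on its own). What do the three products cost? The calculation gives a reaction energy in electronic energy at B3LYP-D3/TZVP in the gas phase (between the molecules of the two sides, each as the data set optimised it on its own) that comes to 32.6 kcal/mol. For the back reaction it gives a reverse barrier in electronic energy at B3LYP-D3/TZVP in the gas phase (above the separate products, each as the data set optimised it on its own) that comes to 53.5 kcal/mol.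

Now the verdicts, item by item. On the height: the blind forecast of 47.0 kcal/mol for the barrier in electronic energy at B3LYP-D3/TZVP in the gas phase (above the reactant as the data set optimised it on its own) was 39.1 kcal/mol too low. On the new bond to hydrogen: the blind forecast of 1.38 Å for C4-H6 at the transition state was 0.19 Å too long. On the bond next to the hydroxyl carbon: the forecast of 2.15 Å for C9-C2 was 0.32 Å too long. On the position of the saddle point: the blind forecast that the transition state would be late holds: the transition state is late.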